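The question: when a nitrile imine carrying a phenyl group adds across an alkyne carrying a pyridyl ring, what separates the two possible orientations at their transition states and in their barriers?

The answer starts from the drawing of the dipole, `c1ccc([N-:4][N+:2]#[CH:3])cc1`. N4 carries the phenyl ring and a formal negative charge. N2 stands next to it with a formal positive charge, and C3, at the other end of the chain, is triply bonded to N2 and carries one hydrogen. The partner is `c1ccc([C:6]#[CH:5])nc1`. Its C5 carries one hydrogen, and its C6 carries the pyridyl ring, joined through the ring carbon next to the ring nitrogen.

C3 and N4 must both bond to the alkyne, and the alkyne can meet them in two orientations. One is `c1ccc([N-:4][N+:2]#[CH:3])cc1.c1ccc([C:6]#[CH:5])nc1>>c1ccc(-[n:4]2[n:2][cH:3][cH:5][c:6]2-c2ccccn2)cc1`. Here C3-C5 forms and N4-C6 forms, which puts the pyridyl-bearing carbon on the nitrogen that carries the phenyl ring: this is the substituted carbon at nitrogen path. The other is `c1ccc([N-:4][N+:2]#[CH:3])cc1.c1ccc([C:6]#[CH:5])nc1>>c1ccc(-[n:4]2[n:2][cH:3][c:6](-c3ccccn3)[cH:5]2)cc1`. Here C3-C6 forms and N4-C5 forms, which puts the pyridyl-bearing carbon on C3: this is the substituted carbon at carbon path. Each product holds a new five-membered ring of two adjacent nitrogens and three carbons, and the phenyl ring stays on one of those nitrogens.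

The forecaster reasoned that C3 would be the more electrophilic end of the dipole and N4 the more nucleophilic one. It reasoned that the unsubstituted carbon C5 would be the most nucleophilic and most accessible site of the alkyne. The forecaster pictured the C3-C5 contact as the strongest developing bond and the N4-C6 contact as weaker and longer. It reasoned that this loose contact would spare the pyridyl ring a bad encounter with the phenyl ring. The forecaster expected that the other orientation would force the substituted carbon C6 to take the tight bond to C3, and that this should raise the barrier. The forecaster expected that the substituted carbon at nitrogen path would have the lower barrier.

The level is ωB97M-V/def2-TZVP//B3LYP-D3(BJ)/def2-SVP in the gas phase, the energies are given in electronic energy and a barrier is counted from the separated molecules, unless something else is named. The blind forecast that the substituted carbon at nitrogen path would have the lower barrier does not hold: the barrier in electronic energy above the separated molecules at ωB97M-V/def2-TZVP//B3LYP-D3(BJ)/def2-SVP in the gas phase on the substituted carbon at carbon path, 6.1 kcal/mol, and that on the substituted carbon at nitrogen path, 6.0 kcal/mol, are about the same.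

Each path has its own transition state to follow. On the substituted carbon at nitrogen path the reacting atoms form a ring of five atoms at the transition state. The optimised structure has lengths of 2.24 Å for C3-C5 and 2.71 Å for N4-C6 at the transition state of the substituted carbon at nitrogen path. Turning the alkyne round exchanges the partners of C3 and N4, and the calculation finds lengths of 2.30 Å for C3-C6 and 2.51 Å for N4-C5 at the transition state of the substituted carbon at carbon path.

With both structures in view, the barriers can be set side by side: the barrier in electronic energy above the separated molecules at ωB97M-V/def2-TZVP//B3LYP-D3(BJ)/def2-SVP in the gas phase of the substituted carbon at nitrogen path and that of the substituted carbon at carbon path lie 0.1 kcal/mol apart, which counts as about the same. The substituted carbon at nitrogen path and the substituted carbon at carbon path lie too close to name a winner.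

What separates the two saddle points? The progress of the forming bonds is the place to begin. The bond orders are of Wiberg's kind, in the IAO basis, at B3LYP-D3(BJ)/def2-SVP. The mean share of their change in bond order that the two forming bonds have made at the transition state of the substituted carbon at carbon path, 15%, and that at the transition state of the substituted carbon at nitrogen path, 14%, are about the same. The transition state is early in both paths.

The balance between the two forming bonds is the next question. The synchronicity at the transition state of the substituted carbon at carbon path, 0.87, is larger than that at the transition state of the substituted carbon at nitrogen path, 0.63. Within one of the two structures the pair can be compared directly: at the transition state of the substituted carbon at carbon path, C3-C6 and N4-C5 are about equally far along.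

The product sides come next, with the new ring closed on each path. The reaction energy in electronic energy between the separate, relaxed molecules of the two sides at ωB97M-V/def2-TZVP//B3LYP-D3(BJ)/def2-SVP in the gas phase on the substituted carbon at nitrogen path, -111.0 kcal/mol, is higher than that on the substituted carbon at carbon path, -113.9 kcal/mol.

The barriers can also be read at the level used for the geometries. The barrier in electronic energy above the separated molecules at B3LYP-D3(BJ)/def2-SVP in the gas phase on the substituted carbon at nitrogen path, 0.9 kcal/mol, is lower than that on the substituted carbon at carbon path, 2.7 kcal/mol.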